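`FC(F)[C:6]#[N+:7][S-:5].CO/[CH:9]=[CH:2]/C=O>>CO[C@H:9]1[C:6](C(F)F)=[N:7][S:5][C@@H:2]1C=O`

`N#CC[C:6]#[N+:7][S-:5].CO/[CH:9]=[CH:2]/C=O>>CO[C@@H:9]1[C:6](CC#N)=[N:7][S:5][C@H:2]1C=O`

The two reactions shown share their class: either one, taken from left to right as drawn, is a 1,3-dipolar cycloaddition of a nitrile sulfide to an alkene.

The difluoromethyl member and the cyanomethyl member have one and the same alkene on the left-hand side: C9 carries a methoxy group, C2 carries an aldehyde group, and C9-C2 is the double bond. Its partner in each case is a nitrile sulfide, a chain of three atoms, C6, N7 and S5, with a positive charge drawn on N7 and a negative charge on S5. The right-hand side of each reaction is a single molecule, a five-membered ring of C9, C6, N7, S5 and C2. That ring has two bonds that the left-hand side lacks: C6-C9 and S5-C2 are new bonds. C9-C2 drops to a single bond. C6-N7, a triple bond on the left, is drawn as a double bond on the right, and the two formal charges are gone. The one group that is changed is the substituent on C6: difluoromethyl in the difluoromethyl member, cyanomethyl in the cyanomethyl member. On the left it stands on the nitrile carbon C6, and on the right on the ring carbon C6. On both sides, then, it sits directly on an atom whose bonds change.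

Two reaction energies within 1.0 kcal/mol of each other are too close to call; otherwise the more negative one is named as the lower; the four reaction energies are electronic energies, computed at B3LYP-D3(BJ)/def2-SVP; both reaction energies are defined alike: the difference between the separate, relaxed molecules of the two sides, with the left-hand side subtracted; the same structures, those optimised in the gas phase, are used in both media.

In the gas phase, -39.4 kcal/mol is computed as the reaction energy of the difluoromethyl member, -38.6 kcal/mol as that of the cyanomethyl member: a difference of 0.8 kcal/mol, too close to call.

In a conductor-like polarizable continuum model of acetonitrile the difluoromethyl member shows a reaction energy of -35.7 kcal/mol, the cyanomethyl member one of -32.4 kcal/mol; the difference comes to 3.3 kcal/mol, and the lower value belongs to the difluoromethyl member.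

The cyanomethyl member's reaction energy less the difluoromethyl member's equals the energy of an exchange on paper, in which the cyanomethyl member's reaction runs forwards and the difluoromethyl member's backwards.

On going from the gas phase to the conductor-like model of acetonitrile the reaction energy of the difluoromethyl member shifts by +3.7 kcal/mol, the one of the cyanomethyl member by +6.2 kcal/mol; the difference between the two changes by 2.5 kcal/mol, from +0.8 kcal/mol to +3.3 kcal/mol.

For this class the count runs over 1,131 pairs, which draw on 621 reactions: one reaction energy shifts by 2.7 kcal/mol and a pair's difference by 0.8 kcal/mol (median sizes); in eight pairs out of ten the difference changes by 1.6 kcal/mol at most; ranking is possible in the gas phase for 879 pairs: in the conductor-like model of acetonitrile the ranking comes out the same in 811, opposite in 2, too close to call in 66; this pair was itself counted.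

On a further pair from this class, no correction is applied: the difference in the gas phase is taken over in the conductor-like model of acetonitrile, and eight times out of ten that misses by 1.6 kcal/mol or less; in 811 of the 879 ranked pairs the lower member stays the same; for a single reaction energy the median shift is 2.7 kcal/mol, two times the difference's 0.8 kcal/mol or more; whether the continuum model is right in itself, these counts do not say.

This pair's own difference changes by 2.5 kcal/mol between the two settings, outside the rule's 1.6 kcal/mol; no ranking can be given in the gas phase; in the conductor-like model of acetonitrile the difluoromethyl member is the lower.

How often such an estimate holds was counted on some computed cases of the class; for further cases it may hold less often.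

The gas-phase reaction energies are better taken from ωB97M-V/def2-TZVP, which on the same geometries gives -48.1 kcal/mol for the difluoromethyl member and -47.4 kcal/mol for the cyanomethyl member.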